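Looking at `CC[C:4](C)=[N+:5]=[N-:1].COCC[C:9]#[CH:7]>>CC[C@:4]1(C)[N:5]=[N:1][C:9](CCOC)=[CH:7]1`, the forecaster reasoned that the alkyne would bring no electronic activation to this reaction. The step drawn here, read from left to right, is a 1,3-dipolar cycloaddition of a diazo compound to an alkyne. Partner A is `CC[C:4](C)=[N+:5]=[N-:1]`, which bears N1, C4 and N5, and partner B is `[CH:7]#[C:9]CCOC`, which bears C7 and C9.

A plain reading of the drawing comes next. C4 carries a methyl group and an ethyl group and is double-bonded to N5, and N1 is the end nitrogen of the diazo group. C7 is the terminal alkyne carbon with its hydrogen. C9 is the inner alkyne carbon, and it bears a chain of two methylene groups that ends in a methoxy group. Two bonds form, C4-C7 and N1-C9, and they close a five-membered ring made of C4, N5, N1, C9 and C7. C4-N5 drops to a single bond, and the triple bond C7-C9 ends up as a ring double bond. N5 and N1 are drawn with a double bond in the product, and C4 is a ring carbon that still holds its methyl and ethyl groups. The hydrogen stays on C7 and the chain stays on C9. Nothing leaves, and every atom of both partners ends up in the product.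

The forecaster thought the methoxyethyl chain would do nothing to speed the reaction electronically. It also reasoned that the two alkyl groups on C4 would resist the approach at the very carbon that must bond. The forecaster argued that a dialkyl diazo compound should still be a rather nucleophilic dipole. It expected a strong pull toward the ring as well, and it concluded that the barrier should stay in check. The forecaster judged the height from the complex of the two partners, and it named a figure. The forecaster reasoned that a strongly exothermic ring closure should mean an early transition state. Both forming bonds would then be long, and the forecaster guessed a length for each.

Now the computed structures. The path has a single stage. At the saddle point the calculation shows C4-C7 measuring 2.23 Å at the transition state. The forecast of 2.25 Å for C4-C7 is 0.02 Å longer than the calculated value and counts as a hit. The other new bond comes out as N1-C9 measuring 2.39 Å. The forecast of 2.50 Å for N1-C9 is 0.11 Å longer than the calculated value and counts as a hit. For scale, the finished ring has C4-C7 measuring 1.50 Å at the product end of the path and N1-C9 measuring 1.44 Å.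

A word on the yardstick for bonds: the bond orders are of Wiberg's kind, in the IAO basis and the charges are IAO charges, at B3LYP-D3(BJ)/def2-SVP. How far have the bonds come at the saddle point? The two new ones stand at a C4-C7 bond order of 0.29 at the transition state and an N1-C9 bond order of 0.22. The bonds already in place stand at a C4-N5 bond order of 1.29, a C7-C9 bond order of 2.58 and an N5-N1 bond order of 2.27. C4-C7 stands at 29% of its change in bond order, and N1-C9 stands at 20% of its change in bond order. On average the two forming bonds stand at 25% of their change in bond order. The blind forecast that the transition state would be early holds: the transition state is early.

Next come the frontier orbitals, taken one molecule at a time. Partner A has the HOMO of partner A at -5.4 eV at B3LYP-D3(BJ)/def2-SVP and the LUMO of partner A at -1.0 eV at B3LYP-D3(BJ)/def2-SVP. Partner B has the HOMO of partner B at -6.8 eV at B3LYP-D3(BJ)/def2-SVP and the LUMO of partner B at 0.9 eV at B3LYP-D3(BJ)/def2-SVP. Pairing them across the two molecules gives the figures a chemist sketches on the back of an envelope. The gap from the HOMO of partner A to the LUMO of partner B at B3LYP-D3(BJ)/def2-SVP, 6.2 eV, is larger than the gap from the HOMO of partner B to the LUMO of partner A at B3LYP-D3(BJ)/def2-SVP, 5.8 eV.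

Charge also moves between the two molecules on the way to the saddle point. Here partner A has given up 0.11 e of charge at the transition state, and partner B has taken up 0.11 e of charge at the transition state. The reacting carbon of partner A shows -0.07 e on C4 at the reactant end of the path and 0.04 e on C4 at the transition state. For the end nitrogen the pair is -0.19 e on N1 at the reactant end of the path and -0.13 e on N1 at the transition state.

That leaves the energy. Unless something else is named, barriers are counted from the complex of the two partners and given in electronic energy, in the gas phase, at M06-2X/def2-TZVP//B3LYP-D3(BJ)/def2-SVP. In the calculation the step as a whole has a reaction energy that comes to -50.7 kcal/mol between the minima at the two ends of the path, in electronic energy at M06-2X/def2-TZVP//B3LYP-D3(BJ)/def2-SVP in the gas phase. Getting the two molecules into their saddle-point shapes has a price. The electronic distortion energy of partner A at B3LYP-D3(BJ)/def2-SVP in the gas phase, 14.8 kcal/mol, is larger than that of partner B, 9.5 kcal/mol. Between the two, once in those shapes, the computed structure has an electronic interaction energy of -13.3 kcal/mol between the two distorted partners at the transition state at B3LYP-D3(BJ)/def2-SVP in the gas phase.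

The effect of a surrounding medium was looked at too. The barrier, counted from the separated molecules, rises by 1.1 kcal/mol on the way from the gas phase into a conductor-like polarizable continuum model of acetonitrile, at B3LYP-D3(BJ)/def2-SVP, in electronic energy. The barrier, counted from the separated molecules, moves by 0.7 kcal/mol on the way from the gas phase into a conductor-like polarizable continuum model of toluene, at B3LYP-D3(BJ)/def2-SVP, in electronic energy: the two values count as about the same.

Now the height of the climb itself. With the saddle point and the minima on both sides kept as optimised at B3LYP-D3(BJ)/def2-SVP, the barrier in electronic energy above the complex of the two partners in the gas phase comes to 14.5 kcal/mol at B3LYP-D3(BJ)/def2-SVP, 15.4 kcal/mol at B3LYP-D3(BJ)/def2-TZVP, 16.1 kcal/mol at ωB97M-V/def2-TZVP, 18.0 kcal/mol at ωB97X-D/def2-TZVP and 17.4 kcal/mol at M06-2X/def2-TZVP. The blind forecast of 17.0 kcal/mol for the barrier in electronic energy above the complex of the two partners at M06-2X/def2-TZVP//B3LYP-D3(BJ)/def2-SVP in the gas phase lies 0.4 kcal/mol under the calculated value and counts as a hit.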